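`C/[N+:5]([O-:4])=[CH:9]/c1cccc(C#N)c1.C[C:2]#[C:6]C(F)F`

Keep an eye on the ring of five reacting atoms at the saddle point, O4, N5, C9, C6 and C2, in this step: `C/[N+:5]([O-:4])=[CH:9]/c1cccc(C#N)c1.C[C:2]#[C:6]C(F)F>>C[N:5]1[O:4][C:2](C)=[C:6](C(F)F)[C@@H:9]1c1cccc(C#N)c1`. As drawn, from left to right, this step is a 1,3-dipolar cycloaddition of a nitrone to an alkyne.

Reading the drawing: N5 carries a methyl group and the positive formal charge, O4 carries the negative one, and C9 bears the phenyl ring with its cyano group in the meta position. In the other partner, C2 holds a methyl group and C6 a difluoromethyl group. Two bonds form: C9-C6 and O4-C2. C9-N5 drops to a single bond. C6-C2 is drawn triple on the left and double on the right. The formal charges are gone from the product, a neutral ring of five atoms.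

The saddle point and the minima on both sides were optimised at B3LYP-D3(BJ)/def2-SVP, and every other level here is a single point on those structures. Open questions for me: how high is the barrier at the geometry's own level, and what do the other levels give on the same structures? What happens to the reaction energy?

The setting, unless another is named: electronic energy, B3LYP-D3(BJ)/def2-SVP, the gas phase, with a barrier measured from the complex of the two partners. Starting with the geometry's own level, the calculation has a 17.9 kcal/mol barrier at B3LYP-D3(BJ)/def2-SVP in the gas phase, in electronic energy, above the complex of the two partners. Keeping the basis set and taking away the dispersion term, the same geometries give a 20.3 kcal/mol barrier at B3LYP/def2-SVP//B3LYP-D3(BJ)/def2-SVP in the gas phase, in electronic energy, above the complex of the two partners. A different functional and a different basis set on the same structures give a 22.1 kcal/mol barrier at ωB97X-D/def2-TZVP//B3LYP-D3(BJ)/def2-SVP in the gas phase, in electronic energy, above the complex of the two partners.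

Now the whole step, in the same order. The geometry's own level has a -38.2 kcal/mol reaction energy at B3LYP-D3(BJ)/def2-SVP in the gas phase, in electronic energy, between the minima at the two ends of the path. Next comes a -36.9 kcal/mol reaction energy at B3LYP/def2-SVP//B3LYP-D3(BJ)/def2-SVP in the gas phase, in electronic energy, between the minima at the two ends of the path. The last single point gives a -40.5 kcal/mol reaction energy at ωB97X-D/def2-TZVP//B3LYP-D3(BJ)/def2-SVP in the gas phase, in electronic energy, between the minima at the two ends of the path.

Last, the shifts in the barrier against the geometry's own level. At B3LYP-D3(BJ)/def2-SVP, in electronic energy, the D3(BJ) dispersion term lowers the barrier, counted from the complex of the two partners, by 2.4 kcal/mol. For the other single point, from B3LYP-D3(BJ)/def2-SVP to ωB97X-D/def2-TZVP//B3LYP-D3(BJ)/def2-SVP the barrier, counted from the complex of the two partners, rises by 4.2 kcal/mol; both barriers are in electronic energy in the gas phase.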